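The methoxy member: `CO[C:1]1=[C:5](Cl)[CH2:8][O:7][C:9](=O)[CH2:6]1>>CO[C:1]([C:5](Cl)=[CH2:8])=[CH2:6].O=[C:9]=[O:7]`. The 4-pyridyl member: `O=[C:9]1[CH2:6][C:1](c2ccncc2)=[C:5](Cl)[CH2:8][O:7]1>>O=[C:9]=[O:7].Cl[C:5]([C:1](c1ccncc1)=[CH2:6])=[CH2:8]`. The pair shown is made of two reactions of a single class: from left to right as drawn, a retro-hetero-Diels-Alder loss of carbon dioxide from a 3,6-dihydro-2-pyranone to a diene each time.

One change separates the two structures: the group on C1. The methoxy member carries a methoxy group there, joined through its oxygen; the 4-pyridyl member carries a pyridine ring, joined through the ring carbon opposite the nitrogen. Left-hand side of each reaction: one molecule, a six-membered ring made of C1, C5, C8, O7, C9 and C6, with a carbonyl oxygen on C9 and a double bond between C1 and C5. Right-hand side: two molecules, carbon dioxide, which holds C9 and O7, and an open-chain diene with the carbon chain C6, C1, C5, C8. The bond changes are the same in both members. C6-C9 and C8-O7 break, and the ring is gone. C6-C1, C5-C8 and O7-C9 each rise to a double bond; C1-C5 drops to a single bond. On both sides the changed group stands directly on C1, an atom of C6-C1 and C1-C5. C1 is next to C6, which loses C9, and lies two bonds from C8, which loses O7.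

Both reaction energies are defined alike: the difference between the separate, relaxed molecules of the two sides, with the left-hand side subtracted; the four reaction energies are computed at B3LYP-D3(BJ)/def2-SVP for the gas phase; structures are not part of the comparison: reactants and products are those of B3LYP-D3(BJ)/def2-SVP, and so are the harmonic frequencies; which member has the lower, that is the more negative, reaction energy is said only for differences above 1.0 kcal/mol; the conditions behind a free energy are an ideal gas at 1 atm for each molecule, and 298.15 K; one molecule ends as two in both reactions: translation and rotation are gained at the cost of vibration, a gain of entropy that the free energy counts and the electronic energy does not. In electronic energy the reaction energy of the methoxy member is -1.4 kcal/mol and that of the 4-pyridyl member 2.9 kcal/mol: the methoxy member is lower in reaction energy by 4.3 kcal/mol. In free energy the methoxy member shows a reaction energy of -15.6 kcal/mol, the 4-pyridyl member one of -11.8 kcal/mol, so that the methoxy member lies 3.8 kcal/mol lower. On paper, the 4-pyridyl member's reaction forwards and the methoxy member's backwards add up to an exchange, whose energy is the 4-pyridyl member's reaction energy less the methoxy member's. The shifts from electronic energy to free energy are -14.2 kcal/mol (the methoxy member) and -14.7 kcal/mol (the 4-pyridyl member); the difference reads +4.3 kcal/mol in electronic energy and +3.8 kcal/mol in free energy and so changes by 0.5 kcal/mol. In this class, where 300 pairs of 247 reactions are counted, this change of the kind of energy shifts a reaction energy by 14.4 kcal/mol and the difference within a pair by 0.5 kcal/mol, median sizes; in eight pairs out of ten the difference changes by at most 1.2 kcal/mol; ranking is possible in electronic energy for 215 pairs: in free energy the ranking comes out the same in 176, opposite in 1, too close to call in 38; this pair is part of that count. Looking ahead to the next pair of this class, take the difference in free energy to be its value in electronic energy: within 1.2 kcal/mol of that value eight times out of ten; the ranking is kept in 176 of 215 ranked pairs; for a single reaction energy the median shift is 14.4 kcal/mol, two times the difference's 0.5 kcal/mol or more; the counts compare one setting with the other and give no verdict on the harmonic treatment. Carried over unchanged, this pair's difference would be off by 0.5 kcal/mol, within the 1.2 kcal/mol allowed; the methoxy member stays the lower member, in electronic energy and in free energy.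

How often such an estimate holds was counted on some computed cases of the class; for further cases it may hold less often.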